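`C=C1N(C)[C@@:7]2(C)[CH-:9][N@@H+:6]12`

Student: Which bonds change in this ring opening, and how high is its barrier?

Tutor: At the saddle point of this step the reacting atoms N6, C7 and C9 form a ring of three atoms: `C=C1N(C)[C@@:7]2(C)[CH-:9][N@@H+:6]12>>C=C1N(C)[C:7](C)=[CH:9][NH:6]1`. A carbon-nitrogen bond breaks and a carbon-carbon single bond becomes a double bond: this step and the other members of its class, steps that start from one molecule, taken from a public data set and computed anew, share this pattern of bonds. Of a structure only the changing bonds, and which of them have an atom in common, decide on membership; 10 non-hydrogen atoms is the largest member's size.

The reactant is a bicycle, and its two rings share the N6-C7 bond. In one of them N6, C7 and C9 are all bonded to each other. The other ring has four members: N6, C7, a nitrogen that bears a methyl group, and a carbon that bears an exocyclic methylene group. N6 holds a hydrogen and the formal positive charge, with four bonds in all. C9 holds a hydrogen and the formal negative charge, and it has only C7 and N6 as heavy neighbours. C7 bears a methyl group and no hydrogen. In the step N6-C7 breaks, and C7-C9 rises to a double bond. The product is one ring of five atoms, with that double bond in it. The positive and negative formal charges are gone: N6 is a neutral nitrogen that keeps its hydrogen, C9 is a neutral alkene carbon with one hydrogen, and C7 now has three neighbours, one of them joined by the double bond.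

The two barriers are taken from the minimum at the reactant end of the path; one level serves throughout, B3LYP-D3(BJ)/def2-SVP, for geometries and harmonic frequencies too; free energies are for an ideal gas at 1 atm, 298.15 K; in this class one molecule passes through the saddle point. The Gibbs free energy of activation is the electronic barrier plus the changes in zero-point energy and thermal enthalpy, plus the entropy term, which is minus the temperature times the change in entropy. For this step the calculation gives 8.5 kcal/mol in electronic energy and 6.7 kcal/mol in free energy: its correction is -1.8 kcal/mol. One molecule keeps its translation and nearly all its rotation: the entropy term alone comes to -0.5 kcal/mol. 74 steps of the class are counted: their median correction is -1.0 kcal/mol, and four of five run from -1.6 kcal/mol to -0.5 kcal/mol; this step's correction lies under that range. An estimate for a further step of the class: its electronic barrier with 1.0 kcal/mol taken off, give or take 0.6 kcal/mol; at least four counted steps in five bear that out. Tried on this step: 8.5 kcal/mol with 1.0 kcal/mol taken off comes to 7.5 kcal/mol; the calculation gives 6.7 kcal/mol: 0.8 kcal/mol off, outside the margin.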